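`C=CC[N:5]=[N+:8]=[N-:2].C/[CH:4]=[CH:1]\OC(F)(F)F`

Let us draw the ring in which the bonds change: five atoms, N5, N8, N2, C1 and C4, taken in that order around the board. Three of them come from the azide and two from the alkene. Here is the reaction as drawn: `C=CC[N:5]=[N+:8]=[N-:2].C/[CH:4]=[CH:1]\OC(F)(F)F>>C=CC[N:5]1[N:8]=[N:2][C@@H:1](OC(F)(F)F)[C@H:4]1C`. As drawn, from left to right, this step is a 1,3-dipolar cycloaddition of an azide to an alkene.

Let us read the left side together. In the azide, N5 carries the allyl chain, N8 is the central nitrogen with the formal plus charge, and N2 is the terminal nitrogen with the formal minus charge. In the alkene, C4 carries the methyl group, C1 carries the oxygen of the trifluoromethoxy group, and the two carbons share the double bond C4-C1.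

Now we read the right side. N5 is joined to C4 and N2 is joined to C1, so a ring of five atoms closes, with the allyl chain on N5, the methyl group on C4 and the trifluoromethoxy group on C1. Two bonds form, N5-C4 and N2-C1. In the drawing, C4-C1 drops to a single bond and N5-N8 drops to a single bond, while N8-N2 stands as a double bond on both sides. The allyl double bond and the carbon-fluorine bonds are drawn alike on the two sides.

What lies open is the path between these two drawings, and we now walk along it. A word on our conventions: energies are given in electronic energy at B3LYP-D3(BJ)/def2-SVP in the gas phase and a barrier is counted from the complex of the two partners, unless something else is named. For the bonds, charges are IAO charges and bond orders are Wiberg bond orders in the IAO basis. The path runs in one stage.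

We keep our eyes on two pairs of atoms, N5 with C4 and N2 with C1. 2% into the stretch of the path in which the bonds change, the electronic energy at B3LYP-D3(BJ)/def2-SVP in the gas phase stands at 10.6 kcal/mol above the complex of the two partners; N5-C4 is 2.51 Å long (bond order 0.06), N2-C1 is 2.57 Å long (0.05).

Where does the transition state lie on this stretch? The transition state is reached at 43% of the stretch of the path in which the bonds change. How far have the bond changes come at that point? Judged by how far the bond changes have come at the transition state, 35% on average (under 40% early, over 60% late), the transition state is early; the per cent of the stretch says where it lies on the way, which is another measure. And how high is this saddle point? The climb to it comes out as a barrier of 20.8 kcal/mol in electronic energy above the complex of the two partners at B3LYP-D3(BJ)/def2-SVP in the gas phase. Beside it we write a barrier of 25.9 kcal/mol in electronic energy above the complex of the two partners at ωB97M-V/def2-TZVP//B3LYP-D3(BJ)/def2-SVP in the gas phase.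

We return to N5-C4 and N2-C1 at another point of the path. 76% into the stretch of the path in which the bonds change, the electronic energy at B3LYP-D3(BJ)/def2-SVP in the gas phase stands at 5.4 kcal/mol above the complex of the two partners; N5-C4 is 1.82 Å long (bond order 0.73), N2-C1 is 1.77 Å long (0.78). At 76% of that stretch the path is not yet at its end: the energy there lies 28.2 kcal/mol above the minimum at the product end of the path. The calculation finds a reaction energy that comes to -22.8 kcal/mol in electronic energy between the minima at the two ends of the path at B3LYP-D3(BJ)/def2-SVP in the gas phase.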